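What does one cyano group, hung on the methyl group of the alkene, do to the barrier of this cycloaddition?

The methyl member is drawn as `O=C1CC[N+:3](=[CH2:2])[N-:4]1.C[CH:6]=[CH2:5]>>C[C@@H:6]1[N:4]2C(=O)CC[N:3]2[CH2:2][CH2:5]1`, and the cyanomethyl member as `O=C1CC[N+:3](=[CH2:2])[N-:4]1.N#CC[CH:6]=[CH2:5]>>N#CC[C@@H:6]1[N:4]2C(=O)CC[N:3]2[CH2:2][CH2:5]1`. Both start from the same dipole, `O=C1CC[N+:3](=[CH2:2])[N-:4]1`. Its two ends are C2, a methylene carbon doubly bonded to N3, and N4, the negatively charged nitrogen joined to the ring carbonyl. The alkene brings C5, its methylene end, and C6, which carries the group that varies: `C[CH:6]=[CH2:5]` in one member, `N#CC[CH:6]=[CH2:5]` in the other.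

Two bonds form, C2-C5 and N4-C6. In the same step, C2-N3 drops to a single bond, and C5-C6 drops to a single bond as well. The varied group sits directly on C6, an atom that gains a bond, and C5 is its neighbour. The cyano group itself is attached to the methylene carbon of that group, one atom off C6. How high is the barrier in each member? And does anything at the reacting atoms differ from one member to the other?

The energy comes first. Unless something else is named, an energy here is an electronic energy at ωB97M-V/def2-TZVP on geometries from B3LYP-D3(BJ)/def2-SVP in the gas phase and a barrier is counted from the separated molecules. For this pair, from the methyl member to the cyanomethyl member the barrier in electronic energy above the separated molecules at ωB97M-V/def2-TZVP//B3LYP-D3(BJ)/def2-SVP in the gas phase goes down by 3.5 kcal/mol, from 8.3 kcal/mol to 4.8 kcal/mol.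

Now the transition states, with the bonds in view. By bond order is meant the Wiberg bond order in the IAO basis, by charge the IAO charge, at B3LYP-D3(BJ)/def2-SVP. Where on the path does each member stand at its saddle point? In the calculation, the transition state is early in both members.

The bond to ask about next is N4-C6, which forms at the carbon carrying the varied group. Then comes C2-C5, at the end of the alkene that carries no group. How far has each bond come, how evenly do the two change, and what charge sits on C2, N4, C5 and C6? Set side by side, the two members are about the same in the mean share of their change in bond order that the two forming bonds have made, the charge on C2, the charge on N4, the charge on C5, the charge on C6 and the synchronicity, all at the transition state.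

Where does the step end? Each member closes a new ring through N4, N3, C2, C5 and C6, and the cyanomethyl product keeps its cyano group on the side chain at C6. Comparing the two ends of the step, the calculation finds that the reaction energy in electronic energy between the separate, relaxed molecules of the two sides at ωB97M-V/def2-TZVP//B3LYP-D3(BJ)/def2-SVP in the gas phase for the cyanomethyl member, -48.4 kcal/mol, is lower than that for the methyl member, -46.7 kcal/mol.

One further view remains, from the energies of the geometry optimisation itself: the barrier in electronic energy above the separated molecules at B3LYP-D3(BJ)/def2-SVP in the gas phase for the methyl member, 3.5 kcal/mol, is higher than that for the cyanomethyl member, -0.1 kcal/mol.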